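Which bonds have to be made and broken in `N#CC[C:6](CC#N)=[S+:8][O-:1].C[C:4]#[C:9]Br>>C[C:4]1=[C:9](Br)[C:6](CC#N)(CC#N)[S:8][O:1]1`?

Two bonds have to be made, C6-C9 and O1-C4. The step drawn here, read from left to right, is a 1,3-dipolar cycloaddition of a sulfine (a thiocarbonyl oxide) to an alkyne. Take the left side one molecule at a time. The sulfine `N#CC[C:6](CC#N)=[S+:8][O-:1]` is a neutral molecule with two formal charges: C6 is doubly bonded to S8, S8 bears the positive charge, and O1, singly bonded to S8, bears the negative one. Two cyanomethyl groups sit on C6, each a methylene carbon joined to a cyano group. The alkyne `C[C:4]#[C:9]Br` has its triple bond between C4 and C9; a methyl group sits on C4 and a bromine atom on C9. Now the right side: `C[C:4]1=[C:9](Br)[C:6](CC#N)(CC#N)[S:8][O:1]1` is a single neutral molecule with no formal charges. It has a five-membered ring that runs O1, C4, C9, C6, S8 and back to O1. As for breaking, the drawing shows no bond broken outright. C6-S8 drops to a single bond, and the triple bond C9-C4 drops to a double bond. C6 ends with four single bonds, two of them to the methylene carbons.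

Electronic energies in the gas phase are used throughout; each reaction energy is taken between the separate, relaxed molecules of the two sides; the geometries come from B3LYP-D3(BJ)/def2-SVP and stay the same at both levels. The reaction energy of this step is -59.5 kcal/mol at B3LYP/def2-SVP, -70.4 kcal/mol at B3LYP-D3(BJ)/def2-SVP: a shift of -10.9 kcal/mol. For this class (679 counted steps), the median shift is -8.7 kcal/mol and eight of ten fall between -10.6 kcal/mol and -6.5 kcal/mol; this step is among those counted and lies under that span. For a further step in this class, its reaction energy at B3LYP/def2-SVP less 8.7 kcal/mol stands for the one at B3LYP-D3(BJ)/def2-SVP, give or take 2.2 kcal/mol, that span's farthest reach from its median; it is the shift's spread that the margin measures: how near either level comes to the true value is another matter. Applied to this step, the rule turns -59.5 kcal/mol into -68.2 kcal/mol (less 8.7 kcal/mol), against -70.4 kcal/mol at B3LYP-D3(BJ)/def2-SVP, a gap of 2.2 kcal/mol, inside the margin; since the margin is the span's longer side, a step beyond the end nearer the median can still lie inside it. A basis as small as def2-SVP describes oxidised sulfur poorly. With the geometries unchanged, a better level, ωB97M-V/def2-TZVP, gives this step a reaction energy of -60.1 kcal/mol.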